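`C[C:6]1(C)[C:5](=O)[CH:3]=[C:2]1c1ncco1`

Look at the four-membered ring. C6 carries two methyl groups and is bonded to the carbonyl carbon C5. C2 carries a five-membered ring holding one nitrogen and one oxygen, attached through the carbon that lies between those two atoms. C3 has a single hydrogen, sits between C5 and C2, and shares the ring double bond with C2.

The step as drawn is `C[C:6]1(C)[C:5](=O)[CH:3]=[C:2]1c1ncco1>>C[C:6](C)=[C:2](c1ncco1)[CH:3]=[C:5]=O`.

The step drawn here, read from left to right, is an electrocyclic ring opening of a cyclobutenone to a vinylketene.

Set the two sides against each other and the bookkeeping is plain. C5-C6 breaks, so the ring opens. C2-C6 rises to a double bond, C5-C3 rises to a double bond, and C3-C2 drops to a single bond. The two methyl groups end up on a carbon-carbon double bond, and the carbonyl carbon ends up in the ketene.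

As someone who plans with numbers like these, I have two questions. How high is the saddle point for this opening? And how far does the figure in front of me depend on the level it was taken at?

The saddle point and the minima on both sides were optimised at B3LYP-D3(BJ)/def2-SVP, and every other level here is a single point on those geometries. Unless something else is named, an energy here is an electronic energy at B3LYP-D3(BJ)/def2-SVP in the gas phase and a barrier is counted from the reactant at its lowest located minimum.

For the opening, the calculation gives a barrier that comes to 28.6 kcal/mol above the reactant at its lowest located minimum, in electronic energy at B3LYP-D3(BJ)/def2-SVP in the gas phase. For the whole step it has a reaction energy that comes to -1.0 kcal/mol between the reactant and the product, each at its lowest located minimum, in electronic energy at B3LYP-D3(BJ)/def2-SVP in the gas phase.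

The next single point gives the opening a barrier that comes to 29.0 kcal/mol above the reactant at its lowest located minimum, in electronic energy at B3LYP/6-31G(d)//B3LYP-D3(BJ)/def2-SVP in the gas phase. The whole step there has a reaction energy that comes to 1.2 kcal/mol between the reactant and the product, each at its lowest located minimum, in electronic energy at B3LYP/6-31G(d)//B3LYP-D3(BJ)/def2-SVP in the gas phase. In electronic energy in the gas phase, the change from B3LYP-D3(BJ)/def2-SVP to B3LYP/6-31G(d)//B3LYP-D3(BJ)/def2-SVP moves the barrier, counted from the reactant at its lowest located minimum, by 0.4 kcal/mol: the two values count as about the same.

Three single points remain, all with one functional and each with its own basis set. The one that keeps the basis set of the optimisation gives the opening a barrier that comes to 34.3 kcal/mol above the reactant at its lowest located minimum, in electronic energy at ωB97X-D/def2-SVP//B3LYP-D3(BJ)/def2-SVP in the gas phase. For the whole step it has a reaction energy that comes to 4.2 kcal/mol between the reactant and the product, each at its lowest located minimum, in electronic energy at ωB97X-D/def2-SVP//B3LYP-D3(BJ)/def2-SVP in the gas phase. In electronic energy in the gas phase, the change from B3LYP-D3(BJ)/def2-SVP to ωB97X-D/def2-SVP//B3LYP-D3(BJ)/def2-SVP raises the barrier, counted from the reactant at its lowest located minimum, by 5.7 kcal/mol.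

Staying with that functional, the next basis set gives a barrier that comes to 32.8 kcal/mol above the reactant at its lowest located minimum, in electronic energy at ωB97X-D/def2-TZVP//B3LYP-D3(BJ)/def2-SVP in the gas phase. Beside it stands a reaction energy that comes to 3.2 kcal/mol between the reactant and the product, each at its lowest located minimum, in electronic energy at ωB97X-D/def2-TZVP//B3LYP-D3(BJ)/def2-SVP in the gas phase. In electronic energy in the gas phase, the change from B3LYP-D3(BJ)/def2-SVP to ωB97X-D/def2-TZVP//B3LYP-D3(BJ)/def2-SVP raises the barrier, counted from the reactant at its lowest located minimum, by 4.2 kcal/mol.

The last single point gives a barrier that comes to 33.4 kcal/mol above the reactant at its lowest located minimum, in electronic energy at ωB97X-D/6-311+G(d,p)//B3LYP-D3(BJ)/def2-SVP in the gas phase. Beside it stands a reaction energy that comes to 4.2 kcal/mol between the reactant and the product, each at its lowest located minimum, in electronic energy at ωB97X-D/6-311+G(d,p)//B3LYP-D3(BJ)/def2-SVP in the gas phase. In electronic energy in the gas phase, the change from B3LYP-D3(BJ)/def2-SVP to ωB97X-D/6-311+G(d,p)//B3LYP-D3(BJ)/def2-SVP raises the barrier, counted from the reactant at its lowest located minimum, by 4.8 kcal/mol.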